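Bonds to be made and broken, by atom label, are read off `C[C:2]1=[CH:6][C:1](=O)[CH:8](C)O1>>C[C:2]1([CH:6]=[C:1]=O)O[CH:8]1C`: C8-C2 forms and C8-C1 breaks. What is called its class here: steps of two public data sets, computed anew, whose bonds form, break and change in order between the same elements and in the same pattern as this one's. The reactant `C[C:2]1=[CH:6][C:1](=O)[CH:8](C)O1` is a five-membered ring of four carbons and one oxygen. Starting from the oxygen, the ring runs through C2, C6, C1 and C8 and back to the oxygen. C2 bears a methyl group and the ring oxygen, and a carbon-carbon double bond joins it to C6, which bears one hydrogen. C1 is a ketone carbon: it carries a doubly bonded oxygen outside the ring and has single bonds to C6 and C8. C8 is the saturated ring carbon, bearing one hydrogen, a methyl group and the ring oxygen besides its bond to C1. C2 and C8 are therefore both bonded to the ring oxygen, which stands between them in the ring. The step takes C8 from C1 to C2, and the ring oxygen stays bonded to both C2 and C8. In the same step C1-C6 rises to a double bond and C2-C6 drops to a single bond. All hydrogens and both methyl groups stay on the atoms that bear them in the reactant. At the saddle point the reacting atoms C1, C6, C2 and C8 form a ring of four atoms. The product `C[CH:8]1O[C:2]1(C)[CH:6]=[C:1]=O` holds a new three-membered ring, an epoxide of C2, C8 and the oxygen, and C2 now bears a ketene group through C6.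

Electronic energies in the gas phase, barriers from the minimum at the reactant end of the path; both levels on geometries from B3LYP-D3(BJ)/def2-SVP. -0.2 kcal/mol: by so much this step's barrier moves from B3LYP/def2-SVP, 85.6 kcal/mol, to B3LYP-D3(BJ)/def2-SVP, 85.4 kcal/mol. In its class, 808 steps computed alike, the same change comes to -0.4 kcal/mol in the median and to between -1.4 kcal/mol and +0.4 kcal/mol in eight of ten: this step lies inside that span. Between B3LYP/def2-SVP and B3LYP-D3(BJ)/def2-SVP the class's median move is small, -0.4 kcal/mol: on a next step of this class computed alike it is the allowance that counts: 1.0 kcal/mol around the barrier at B3LYP/def2-SVP with the median added, as in eight of ten or more of these steps. For this step the sum is 85.2 kcal/mol and the barrier at B3LYP-D3(BJ)/def2-SVP 85.4 kcal/mol: 0.2 kcal/mol apart, within the allowance; without the median added the miss is 0.2 kcal/mol; this step is itself among the 808 steps counted.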